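I start with what is drawn. The larger partner is `[H]/[N:1]=[CH:4]/[C:9](O)=[CH:2]/N`, the small one is `[H][H]`. N1 is an imine nitrogen carrying one hydrogen. It is doubly bonded to C4. C4 is joined to C9, which bears a hydroxyl group. C9 is doubly bonded to C2, and C2 bears an amino group. That gives me a chain of four atoms running N1, C4, C9, C2, with a double bond at each end.

Now the product, `N[CH2:2]/[C:9](O)=[CH:4]\[NH2:1]`. N1 has taken Ha and C2 has taken Hb. I list the bonds. N1-Ha forms. C2-Hb forms. Ha-Hb breaks. Inside the chain, C4-N1 drops to a single bond, C4-C9 rises to a double bond, and C9-C2 drops to a single bond. The four chain atoms and the two hydrogens make six reacting atoms, and they form a ring of six at the transition state.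

What would one expect from the drawing alone? The forecaster reasoned that the amino group on C2 and the hydroxyl group on C9 push their lone pairs along the chain toward N1, though it was mistaken about the hydroxyl group, which pushes toward C2; only the amino group pushes toward N1. N1 should then be the most basic site. The forecaster pictured N1 pulling Ha off as a proton, so that N1-Ha would change before Ha-Hb. The forecaster thought that Hb would afterwards pass to C2 as a hydride, and it reasoned that the path would therefore run in two stages. The forecaster argued that the strong bond of dihydrogen should be largely broken before C2 could accept Hb, so the transition state was expected to be late. It reasoned that such an uncatalysed splitting would be costly, and the barrier guessed was set accordingly.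

Now I walk the path. Conventions before anything else: the level is B3LYP-D3(BJ)/def2-SVP in the gas phase and the energies are given in electronic energy, unless something else is named; a barrier is counted from the complex of the two partners. Also, by bond order is meant the Wiberg bond order in the IAO basis.

I look at the reactant end and ask where the two hydrogens stand relative to N1 and C2. In the calculation, at 8% of the stretch of the path in which the bonds change the electronic energy at B3LYP-D3(BJ)/def2-SVP in the gas phase is 10.6 kcal/mol above the complex of the two partners, with C2-Hb at 2.33 Å (bond order 0.03), N1-Ha at 1.81 Å (0.10), Ha-Hb at 0.78 Å (0.89).

Next I want the top. Where does it sit? The transition state comes at 55% of the stretch of the path in which the bonds change. On its position, the blind forecast that the transition state would be late does not hold: judged by how far the bond changes have come, the transition state is central. The climb itself comes out as a barrier of 26.9 kcal/mol in electronic energy above the complex of the two partners at B3LYP-D3(BJ)/def2-SVP in the gas phase. A single-point energy on the same geometry yields a barrier of 31.4 kcal/mol in electronic energy above the complex of the two partners at ωB97M-V/def2-TZVP//B3LYP-D3(BJ)/def2-SVP in the gas phase. As for the height, the blind forecast of 36.0 kcal/mol for the barrier in electronic energy above the complex of the two partners at B3LYP-D3(BJ)/def2-SVP in the gas phase was 9.1 kcal/mol too high.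

Then the sequence of the three bonds to hydrogen. I take them one at a time. Ha-Hb is half changed at 53% of the stretch of the path in which the bonds change. N1-Ha is half changed at 54% of that stretch. C2-Hb is half changed at 66% of that stretch. Between the two bonds of Ha: the blind forecast that N1-Ha would change before Ha-Hb along the path stays open: the calculation does not settle it. The forecast that the path would run in two stages does not hold: the path has a single stage.

I finish at the product end, looking at the same three distances. Here at 98% of the stretch of the path in which the bonds change the electronic energy at B3LYP-D3(BJ)/def2-SVP in the gas phase is 3.3 kcal/mol below the complex of the two partners, with C2-Hb at 1.25 Å (bond order 0.84), N1-Ha at 1.03 Å (0.87), Ha-Hb at 1.60 Å (0.03).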